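`C[C:7]1=[C:9](O)[C:5](=O)[C@@H:2](O)C1`

Two bonds carry the skeletal change in this step: C2-C7 forms and C2-C5 breaks. In the reactant `C[C:7]1=[C:9](O)[C:5](=O)[C@@H:2](O)C1` the labelled carbons C2, C5, C9 and C7 all belong to a five-membered carbocycle, which a methylene group completes. C5 is the ketone carbon, C2 bears a hydroxyl group, C9 bears the enol hydroxyl group, and C7 bears the methyl group. In the product `C[C@@:7]1([C:9](O)=[C:5]=O)C[C@@H:2]1O` the carbinol carbon C2 has left C5 and is attached to C7. C2, C7 and the methylene carbon therefore make up a three-membered carbocycle, while C9 and C5 hang from C7 as an open chain that ends in a cumulated carbon-carbon-oxygen unit. Along with this, C9-C7 drops to a single bond and C5-C9 rises to a double bond. At the saddle point the reacting atoms form a ring of four atoms, C2, C5, C9 and C7.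

The saddle point and the minima on both sides of it were optimised at B3LYP-D3(BJ)/def2-SVP in the gas phase; every other level discussed below enters as an energy evaluation on those structures. What is open is then a matter of numbers. How high is the barrier for moving C2 from C5 to C7, what does the product cost relative to the reactant, and how far does each answer move when the level is changed?

A convention comes before any energy: barriers are counted from the minimum at the reactant end of the path; unless something else is named they are given in electronic energy, in the gas phase, at B3LYP-D3(BJ)/def2-SVP. At the geometry's own level the step has a barrier in electronic energy above the minimum at the reactant end of the path at B3LYP-D3(BJ)/def2-SVP in the gas phase that comes to 84.5 kcal/mol. The product side is described by a reaction energy of 52.3 kcal/mol in electronic energy between the minima at the two ends of the path at B3LYP-D3(BJ)/def2-SVP in the gas phase.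

The nearest variant in name leaves out the dispersion correction, and it yields a barrier in electronic energy above the minimum at the reactant end of the path at B3LYP/def2-SVP//B3LYP-D3(BJ)/def2-SVP in the gas phase that comes to 85.0 kcal/mol. As for that correction, at B3LYP-D3(BJ)/def2-SVP, in electronic energy, the D3(BJ) dispersion term moves the barrier, counted from the minimum at the reactant end of the path, by 0.4 kcal/mol, which counts as about the same. The corresponding product-side value is a reaction energy of 52.1 kcal/mol in electronic energy between the minima at the two ends of the path at B3LYP/def2-SVP//B3LYP-D3(BJ)/def2-SVP in the gas phase.

Next in the series, the same structures give a barrier in electronic energy above the minimum at the reactant end of the path at M06-2X/def2-TZVP//B3LYP-D3(BJ)/def2-SVP in the gas phase that comes to 88.2 kcal/mol. Set against the level of the geometry, in electronic energy in the gas phase, the change from B3LYP-D3(BJ)/def2-SVP to M06-2X/def2-TZVP//B3LYP-D3(BJ)/def2-SVP raises the barrier, counted from the minimum at the reactant end of the path, by 3.6 kcal/mol. For the two minima this level gives a reaction energy of 48.5 kcal/mol in electronic energy between the minima at the two ends of the path at M06-2X/def2-TZVP//B3LYP-D3(BJ)/def2-SVP in the gas phase.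

The remaining level returns a barrier in electronic energy above the minimum at the reactant end of the path at ωB97M-V/def2-TZVP//B3LYP-D3(BJ)/def2-SVP in the gas phase that comes to 90.0 kcal/mol. It also provides a reaction energy of 51.2 kcal/mol in electronic energy between the minima at the two ends of the path at ωB97M-V/def2-TZVP//B3LYP-D3(BJ)/def2-SVP in the gas phase. For the barrier, in electronic energy in the gas phase, the change from B3LYP-D3(BJ)/def2-SVP to ωB97M-V/def2-TZVP//B3LYP-D3(BJ)/def2-SVP raises the barrier, counted from the minimum at the reactant end of the path, by 5.5 kcal/mol.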